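`C1CC1[NH2+:5][BH3-:1].FC(F)(F)[C:8](c1ccco1)=[O:9]`

On seeing the structures, the forecaster thought of H1 on B1 as hydridic and of H5 on N5 as protic. The step as drawn is `C1CC1[NH2+:5][BH3-:1].FC(F)(F)[C:8](c1ccco1)=[O:9]>>C1CC1[NH:5][BH2:1].FC(F)(F)[C@H:8](c1ccco1)[OH:9]`. As drawn, from left to right, this step is a transfer of two hydrogens from an amine borane to a carbonyl group. Partner A is `[BH3-:1][NH2+:5]C1CC1`, which bears B1, H1, N5 and H5, and partner B is `[O:9]=[C:8](c1ccco1)C(F)(F)F`, which bears C8 and O9. Partner A joins a formally negative boron carrying three hydrogens to a formally positive nitrogen carrying two hydrogens and a cyclopropyl ring. Partner B is a ketone whose C8 bears a trifluoromethyl group and a furan ring. In the drawing, H1 passes from B1 to C8 and H5 passes from N5 to O9. Two bonds form, H5-O9 and H1-C8, and two break, H5-N5 and B1-H1. C8-O9 drops to a single bond.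

The forecaster looked to the ketone's substituents for the height of the barrier. It reasoned that the trifluoromethyl group would draw electron density from C8 and would ease the hydride transfer. The furan ring was thought to oppose this only weakly. The forecaster judged the cyclopropyl group mildly withdrawing, which would leave the hydrogen on nitrogen a little more acidic and would ease the proton transfer. The forecaster argued that a boron with only hydrogens on it would release hydride unhindered. The forecaster concluded that the activated ketone would pull the reaction forward.

The position of the saddle point should depend on the energy of the products. The forecaster expected the products to be considerably more stable than the complex, and it reasoned that the transition state should therefore sit early. For the geometry, the forecaster pictured the hydride motion in the lead. B1-H1 should be noticeably stretched and should remain far from broken, while H5-N5 should be modestly elongated. The forecaster assumed that the proton would move mainly once the oxygen had become basic. Both distances were expected to stay on the reactant side of their midpoints.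

How high is the climb? Unless something else is named, barriers are counted from the complex of the two partners and given in free energy (harmonic, 1 M), in the gas phase, at ωB97M-V/def2-TZVP//B3LYP-D3(BJ)/def2-SVP. Level after level on the same structures (the saddle point and the minima on both sides, from B3LYP-D3(BJ)/def2-SVP), the barrier in free energy (harmonic, 1 M) above the complex of the two partners in the gas phase reads 7.8 kcal/mol at B3LYP-D3(BJ)/def2-SVP, 12.6 kcal/mol at B3LYP/6-31G(d), 7.9 kcal/mol at M06-2X/6-311+G(d,p), 7.9 kcal/mol at ωB97X-D/def2-SVP and 10.5 kcal/mol at ωB97M-V/def2-TZVP. The blind forecast of 21.0 kcal/mol for the barrier in free energy (harmonic, 1 M) above the complex of the two partners at ωB97M-V/def2-TZVP//B3LYP-D3(BJ)/def2-SVP in the gas phase turned out 10.5 kcal/mol too high. The step as a whole comes with a reaction energy that comes to -22.1 kcal/mol between the minima at the two ends of the path, in free energy (harmonic, 1 M) at ωB97M-V/def2-TZVP//B3LYP-D3(BJ)/def2-SVP in the gas phase.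

The separate partners offer frontier orbitals to compare, among them the HOMO of partner A at -7.3 eV at B3LYP-D3(BJ)/def2-SVP and the LUMO of partner B at -2.4 eV at B3LYP-D3(BJ)/def2-SVP. The gap from the HOMO of partner A to the LUMO of partner B at B3LYP-D3(BJ)/def2-SVP, 4.9 eV, is smaller than the gap from the HOMO of partner B to the LUMO of partner A at B3LYP-D3(BJ)/def2-SVP, 8.0 eV. The charges are IAO charges and the bond orders are of Wiberg's kind, in the IAO basis, at B3LYP-D3(BJ)/def2-SVP. Between the partners, partner A has given up 0.32 e of charge at the transition state. The partners pay for their new shapes: the electronic distortion energy of partner B at B3LYP-D3(BJ)/def2-SVP in the gas phase, 15.0 kcal/mol, is smaller than that of partner A, 17.2 kcal/mol. Against this stands an electronic interaction energy of -36.5 kcal/mol between the two distorted partners at the transition state at B3LYP-D3(BJ)/def2-SVP in the gas phase.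

The geometry of the saddle point begins with the bonds that break. On the boron side the path starts with B1-H1 at 1.22 Å at the reactant end of the path and reaches B1-H1 at 1.37 Å at the transition state. The forecast of 1.38 Å for B1-H1 turned out 0.01 Å too long, which counts as a hit. At nitrogen, H5-N5 at 1.03 Å at the reactant end of the path stands against H5-N5 at 1.11 Å at the transition state. The forecast of 1.12 Å for H5-N5 turned out 0.01 Å too long, which counts as a hit. The new bond at oxygen has H5-O9 at 1.44 Å, then H5-O9 at 0.97 Å at the product end of the path. The carbon side shows H1-C8 at 1.42 Å at the transition state, then H1-C8 at 1.11 Å at the product end of the path.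

For the bonds to hydrogen, the bond order of H5-N5 at the transition state, 0.65, is larger than that of B1-H1, 0.51, and the bond order of H1-C8 at the transition state, 0.39, is larger than that of H5-O9, 0.23. The heavy-atom skeleton carries C8-O9 with a bond order of 1.38 at the transition state and B1-N5 with a bond order of 0.88.

How far has each bond come? B1-H1 has covered 48% of the way to its product bond order, and H1-C8 has covered 43% of the way to its product bond order. H5-O9 has covered 24% of the way to its product bond order, and H5-N5 has covered 24% of the way to its product bond order. Along the way, along the path H5-O9 and H5-N5 change together. The path has a single stage. The four forming and breaking bonds have made 35% of their change in bond order on average at the transition state. The blind forecast that the transition state would be early holds: the saddle point is early.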